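`[F:1][C:3][F:7].FC(F)(F)[C:6]#[C:5]Oc1ccccc1`

C3 carries two fluorine atoms, F1 and F7, and no other group. In the alkyne, C5 bears a phenoxy group through its oxygen and C6 bears a trifluoromethyl group. As drawn, the reaction is `[F:1][C:3][F:7].FC(F)(F)[C:6]#[C:5]Oc1ccccc1>>FC(F)(F)[C:6]1=[C:5](Oc2ccccc2)[C@@:3]1([F:1])[F:7]`. The step drawn here, read from left to right, is an addition of a singlet carbene to an alkyne (a cyclopropene forms). Two bonds form, C3-C5 and C3-C6. The ring in the product has three atoms.

From the structures, the two fluorines should donate lone-pair density into the empty p orbital of the carbene and temper its reactivity. The forecaster pictured an electrophilic approach of the carbene to the filled pi orbital of the alkyne. The forecaster reasoned that the phenoxy oxygen would push density into the triple bond and ready it for that attack. The trifluoromethyl group on C6 would slow the attack on its own, but the forecaster judged the oxygen's donation to count for more. The forecaster assumed that an alkyne would react somewhat less readily than a comparable alkene. A barrier above that of an electron-rich alkene and below that of an unactivated alkyne was expected. The stabilised carbene and the cost of closing a cyclopropene ring should trim the energy released, while turning a pi bond into two new sigma bonds should still carry the reaction clearly downhill. That release should stay clearly less than for a bare carbene.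

What follows is electronic energy at ωB97M-V/def2-TZVP on geometries from B3LYP-D3(BJ)/def2-SVP in the gas phase wherever nothing else is named, with each barrier counted from the separated molecules. The saddle point stands at a barrier of 9.2 kcal/mol in electronic energy above the separated molecules at ωB97M-V/def2-TZVP//B3LYP-D3(BJ)/def2-SVP in the gas phase. The blind forecast of 13.0 kcal/mol for the barrier in electronic energy above the separated molecules at ωB97M-V/def2-TZVP//B3LYP-D3(BJ)/def2-SVP in the gas phase was 3.8 kcal/mol too high.

The two partners also form a complex at the reactant end of the path, and that minimum offers a second zero. From there, the same saddle point carries a barrier of 11.8 kcal/mol in electronic energy above the complex of the two partners at ωB97M-V/def2-TZVP//B3LYP-D3(BJ)/def2-SVP in the gas phase. The gap between the two zeros can also be read at the level of the geometries. Counted from the complex of the two partners the barrier in electronic energy at B3LYP-D3(BJ)/def2-SVP in the gas phase is 4.2 kcal/mol higher than counted from the separated molecules. Keep basis-set superposition in mind: with a double-zeta basis, partners that sit close use each other's basis functions, so the complex and the saddle point both come out a few kcal/mol too low relative to the separated molecules.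

The structures can stay fixed while the energy method changes. Keeping the structures of the saddle point and of the minima on both sides as B3LYP-D3(BJ)/def2-SVP gave them, the barrier in electronic energy above the separated molecules in the gas phase is 2.4 kcal/mol at B3LYP-D3(BJ)/def2-SVP, 5.1 kcal/mol at B3LYP/6-31G(d), 4.2 kcal/mol at PBE0-D3(BJ)/def2-TZVP and 9.2 kcal/mol at ωB97M-V/def2-TZVP. Going from B3LYP-D3(BJ)/def2-SVP to B3LYP/6-31G(d)//B3LYP-D3(BJ)/def2-SVP, in electronic energy in the gas phase, raises the barrier, counted from the separated molecules, by 2.7 kcal/mol. Likewise, going from B3LYP-D3(BJ)/def2-SVP to PBE0-D3(BJ)/def2-TZVP//B3LYP-D3(BJ)/def2-SVP, in electronic energy in the gas phase, raises the barrier, counted from the separated molecules, by 1.8 kcal/mol.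

The step leads on to the cyclopropene. The path shows a reaction energy in electronic energy between the minima at the two ends of the path at B3LYP-D3(BJ)/def2-SVP in the gas phase that comes to -58.3 kcal/mol. The step carries a reaction energy in electronic energy between the minima at the two ends of the path at ωB97M-V/def2-TZVP//B3LYP-D3(BJ)/def2-SVP in the gas phase that comes to -53.8 kcal/mol. The molecules show a reaction energy in electronic energy between the separate, relaxed molecules of the two sides at ωB97M-V/def2-TZVP//B3LYP-D3(BJ)/def2-SVP in the gas phase that comes to -56.5 kcal/mol. The blind forecast of -38.0 kcal/mol for the reaction energy in electronic energy between the separate, relaxed molecules of the two sides at ωB97M-V/def2-TZVP//B3LYP-D3(BJ)/def2-SVP in the gas phase was 18.5 kcal/mol too high.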